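A piperazine ring with a methyl group on carbon hangs by a methylene bridge from a benzene ring, and that benzene ring reaches through an amide to a cyclohexane ring, whose opposite carbon holds a fluorophenoxy group: `N1(Cc2c[c:6]([c:5]([N:1]([CH3:2])[C:4]([C@@H:8]3CC[C@H](C[CH2:7]3)Oc3ccc(cc3)F)=[O:3])cc2)C)CCN[C@@H](C)C1`

The origin of both geometries and energies is OrbMol v2 (a neural network potential). The amide joins the rings at its centre: C4 carries O3 and the ring carbon C8, while N1 carries the methyl carbon C2 and the benzene carbon C5. On the benzene ring, C6 stands beside C5 and holds a methyl group; on the cyclohexane ring, the methylene carbon C7 stands beside C8. What happens here is a rotation about the carbon-nitrogen bond of an N-aryl amide. The drawing fixes these bonds and leaves the shape open. Which group on N1 faces O3 at each end of the motion? How far does the axis stretch on the way up? Does N1 stay flat at the top? Do the benzene and cyclohexane rings hold still or travel along?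

C2 and C5 trade places: C2 is on the side of O3 before the turn, C5 after the turn. Before the turn the torsion O3-C4-N1-C2 is about 5°, at the transition state 78°, after the turn about 180°. The dihedral angle O3-C4-N1-C5 is about 175° before the turn, -59° in the transition state and about 0° after the turn. At the saddle point both groups on N1 lean toward O3, one on each face of the carbonyl plane. C4-N1 goes from 1.37 Å before the turn to 1.44 Å in the transition structure and to 1.37 Å after the turn. The angle sum at N1 reads about 345° in the transition structure, against 359° before the turn and 360° after the turn. Only one of the two ways over the top was computed. C4-C8 is 1.52 Å before the turn, 1.51 Å at the transition state and 1.53 Å after the turn. Motion also reaches the rings on both sides of the amide. The group joined through C5-N1 turns as well: the tilt about C5-N1, counted from flat, goes from about 75° before the turn to about 50° at the transition state and to about 75° after the turn. The group joined through C4-C8 turns as well: the torsion angle N1-C4-C8-C7 goes from about 95° through 53° in the transition structure to about -60°.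

The measure is gas-phase electronic energy, from the starting form. The turn requires a climb of 22.1 kcal/mol to the saddle point. The barrier is that of one initial conformer. The step ends 9.4 kcal/mol above its start, and the form reached after the turn faces a barrier of 12.7 kcal/mol for the way back. The potential imitates ωB97M-V in def2-TZVPD.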